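Start with what sits on the reacting atoms in `CC(=O)[N-:2][N+:1](C)=[CH2:3].CNC(=O)[CH:7]=[CH2:4]>>CNC(=O)[C@@H:7]1[CH2:3][N:1](C)[N:2](C(C)=O)[CH2:4]1`: you see an acetyl group on N2, a methyl group on N1 and a methylcarbamoyl group on C7. As drawn, from left to right, this step is a 1,3-dipolar cycloaddition of an azomethine imine to an alkene. What does each molecule bring? The azomethine imine is a chain of three atoms: C3 is a methylene end, double-bonded to N1, which carries the positive formal charge, while N2 carries the negative one. The alkene is an amide: C7 bears one hydrogen besides the carbonyl carbon of its group, and C4 is a methylene end. Which bonds change? Two bonds form: C3-C7 links the two carbons, and N2-C4 links the acetylated nitrogen to the methylene end of the alkene. C3-N1 drops to a single bond, and C7-C4 drops to a single bond. What do you get? You get a five-membered ring with N1 and N2 as neighbours, C7 is drawn as a stereocentre, and neither nitrogen bears a formal charge. The geometries are those optimised in the gas phase, and a solvent model enters by single-point energies on them; barriers are heights above the separated molecules; the barriers told here are electronic energies, all at B3LYP-D3(BJ)/def2-SVP. The transition state computed for this step is the exo one. For this step a barrier of 3.1 kcal/mol in the gas phase stands beside one of 5.7 kcal/mol in a conductor-like polarizable continuum model of acetonitrile: a change of +2.6 kcal/mol. Looking at all 221 counted steps of this class, the median of the shifts is +3.0 kcal/mol, and +1.4 kcal/mol to +5.1 kcal/mol is the span of eight in ten; this step belongs to those counted and lies within that span. As for a further step of this class, the class's rule gives that step's barrier in the conductor-like model of acetonitrile as the one in the gas phase plus 3.0 kcal/mol, the margin being 2.1 kcal/mol (so far does the span reach from its median); the margin is as wide as the shift scatters in the class and says nothing of a model's accuracy; the margin of this class is larger than half of its median shift (2.1 kcal/mol against 3.0 kcal/mol): in eight of ten counted steps the barrier shifts the same way, by +1.4 kcal/mol at one end and +5.1 kcal/mol at the other. For the step at hand, 3.1 kcal/mol plus 3.0 kcal/mol gives 6.1 kcal/mol; the calculation in the conductor-like model of acetonitrile gives 5.7 kcal/mol, and that leaves 0.4 kcal/mol, inside the margin; without the 3.0 kcal/mol of the rule the gap is 2.6 kcal/mol.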